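As drawn, `c1coc([C:2]([CH:6]=[CH2:3])=[O:8])c1` carries a furan ring on its carbonyl carbon C2, and C2 also bears the vinyl group made of C6 and its methylene end C3, while `C1[CH:1]=[CH:9]1` is cyclopropene, whose alkene carbons C1 and C9 are both bonded to the ring's methylene group; the product side is `c1coc([C:2]2=[CH:6][CH2:3][C@H:1]3C[C@H:9]3[O:8]2)c1`. The step drawn here, read from left to right, is a hetero-Diels-Alder reaction of a heterodiene with an alkene. The heterodiene is the chain O8, C2, C6, C3 of the furyl vinyl ketone, and the alkene is the C1-C9 double bond of cyclopropene. Two bonds are new on the product side. C3-C1 forms between the methylene end of the vinyl group and one alkene carbon. O8-C9 forms between the carbonyl oxygen and the other alkene carbon. The drawing breaks no bond outright; the other differences between the two sides are differences of bond order. C2-O8 drops to a single bond. C3-C6 drops to a single bond, C6-C2 rises to a double bond, and C1-C9 drops to a single bond. The six atoms C1, C3, C6, C2, O8 and C9 make up a ring that shares C1 and C9 with the three-membered ring. In the product, C9 bears O8, and C2 bears both O8 and the furan ring. By reaction energy is meant the difference between the separate, relaxed molecules of the two sides; electronic energies in the gas phase are used throughout; both levels are run on one set of geometries, from B3LYP-D3(BJ)/def2-SVP. At B3LYP/def2-SVP this step's reaction energy is -49.7 kcal/mol; at B3LYP-D3(BJ)/def2-SVP it is -55.4 kcal/mol: the reaction energy shifts by -5.7 kcal/mol. Within the class, over 174 counted steps, the median shift is -6.8 kcal/mol and eight of ten fall between -8.8 kcal/mol and -5.6 kcal/mol; this step, one of those counted, lies inside that span. As to a further step of the class, take 6.8 kcal/mol off its reaction energy at B3LYP/def2-SVP to estimate the one at B3LYP-D3(BJ)/def2-SVP, with a margin of 2.0 kcal/mol, that span's farthest reach from its median; it is the shift's spread that the margin measures: how near either level comes to the true value is another matter. For this step the rule yields -49.7 kcal/mol less 6.8 kcal/mol, that is -56.5 kcal/mol; the calculation at B3LYP-D3(BJ)/def2-SVP has -55.4 kcal/mol, 1.1 kcal/mol away, inside the margin.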